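`c1cc(-c2cc[n:8][c:5]([N:2]=[N+:3]=[N-:6])c2)co1`

On the left of the reaction an azide group sits on C5, the ring carbon next to the pyridine nitrogen N8, and a furan ring is attached to the pyridine at the carbon para to N8. Within the azide group, N2 is the nitrogen bonded to C5 and N6 is the terminal one. The step as drawn is `c1cc(-c2cc[n:8][c:5]([N:2]=[N+:3]=[N-:6])c2)co1>>c1cc(-c2cc[n:8]3[n:6][n:3][n:2][c:5]3c2)co1`. The step drawn here, read from left to right, is an azide-tetrazole ring closure. N8-N6 is the new bond, and it closes a ring. The product carries a five-membered ring with four nitrogens, fused to the six-membered ring, and the furan ring is drawn the same on both sides.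

How high is the saddle point between these two structures? And what becomes of that height when the kind of energy, the method or the surrounding medium is changed? Unless something else is named, an energy here is an electronic energy at ωB97M-V/def2-TZVP on geometries from B3LYP-D3(BJ)/def2-SVP in the gas phase, and a barrier is counted from the reactant at its lowest located minimum. The calculation places the ring closure at a barrier of 20.0 kcal/mol in electronic energy above the reactant at its lowest located minimum at ωB97M-V/def2-TZVP//B3LYP-D3(BJ)/def2-SVP in the gas phase.

The next kind of energy brings in the zero-point term, and the step then has a barrier of 19.4 kcal/mol in electronic energy with zero-point energy above the reactant at its lowest located minimum at ωB97M-V/def2-TZVP//B3LYP-D3(BJ)/def2-SVP in the gas phase. As an enthalpy, the climb comes out as a barrier of 18.8 kcal/mol in enthalpy above the reactant at its lowest located minimum at ωB97M-V/def2-TZVP//B3LYP-D3(BJ)/def2-SVP in the gas phase. The harmonic treatment of the free energy yields a barrier of 20.2 kcal/mol in free energy (harmonic, 1 atm) above the reactant at its lowest located minimum at ωB97M-V/def2-TZVP//B3LYP-D3(BJ)/def2-SVP in the gas phase. In the treatment of low modes after Grimme, the entropy of each vibration lies between that of a harmonic oscillator and that of a free rotor, the softer the vibration the closer to the rotor, while zero-point energy and enthalpy stay harmonic. That treatment yields a barrier of 20.1 kcal/mol in free energy (low modes after Grimme, 1 atm) above the reactant at its lowest located minimum at ωB97M-V/def2-TZVP//B3LYP-D3(BJ)/def2-SVP in the gas phase. The other standard state comes with a barrier of 20.2 kcal/mol in free energy (harmonic, 1 M) above the reactant at its lowest located minimum at ωB97M-V/def2-TZVP//B3LYP-D3(BJ)/def2-SVP in the gas phase and with a barrier of 20.1 kcal/mol in free energy (low modes after Grimme, 1 M) above the reactant at its lowest located minimum at ωB97M-V/def2-TZVP//B3LYP-D3(BJ)/def2-SVP in the gas phase.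

Now the structures stay as they are and the method changes. Keeping the structures of the saddle point and of the minima on both sides as B3LYP-D3(BJ)/def2-SVP gave them, the barrier in electronic energy above the reactant at its lowest located minimum in the gas phase is 20.4 kcal/mol at B3LYP-D3(BJ)/def2-SVP, 18.4 kcal/mol at B3LYP/6-31G(d), 17.7 kcal/mol at B3LYP-D3(BJ)/6-31G(d), 19.8 kcal/mol at PBE0-D3(BJ)/def2-TZVP and 20.0 kcal/mol at ωB97M-V/def2-TZVP. Three of these values can be set beside the value at the level of the geometries. For the first of them, set against B3LYP-D3(BJ)/def2-SVP, B3LYP/6-31G(d)//B3LYP-D3(BJ)/def2-SVP lowers the barrier, counted from the reactant at its lowest located minimum, by 2.0 kcal/mol, both in electronic energy in the gas phase. For the second, set against B3LYP-D3(BJ)/def2-SVP, B3LYP-D3(BJ)/6-31G(d)//B3LYP-D3(BJ)/def2-SVP lowers the barrier, counted from the reactant at its lowest located minimum, by 2.7 kcal/mol, both in electronic energy in the gas phase. Last of the three, set against B3LYP-D3(BJ)/def2-SVP, PBE0-D3(BJ)/def2-TZVP//B3LYP-D3(BJ)/def2-SVP moves the barrier, counted from the reactant at its lowest located minimum, by 0.6 kcal/mol, which counts as about the same, both in electronic energy in the gas phase.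

Continuum solvent enters at the end, with two models for each of two media. In the first medium, going from the gas phase to a conductor-like polarizable continuum model of toluene at B3LYP-D3(BJ)/def2-SVP, in electronic energy, moves the barrier, counted from the reactant at its lowest located minimum, by 0.7 kcal/mol, which counts as about the same. Under the other model, going from the gas phase to the SMD (solvation model based on density) continuum model of toluene at B3LYP-D3(BJ)/def2-SVP, in electronic energy, lowers the barrier, counted from the reactant at its lowest located minimum, by 1.4 kcal/mol. In the second medium, going from the gas phase to a conductor-like polarizable continuum model of acetonitrile at B3LYP-D3(BJ)/def2-SVP, in electronic energy, lowers the barrier, counted from the reactant at its lowest located minimum, by 1.4 kcal/mol. Under its other model, going from the gas phase to the SMD (solvation model based on density) continuum model of acetonitrile at B3LYP-D3(BJ)/def2-SVP, in electronic energy, lowers the barrier, counted from the reactant at its lowest located minimum, by 2.2 kcal/mol.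

The closure has a 1.1 kcal/mol reaction energy in electronic energy between the minima at the two ends of the path at B3LYP-D3(BJ)/def2-SVP in the gas phase. The step shows a -4.4 kcal/mol reaction energy in electronic energy between the minima at the two ends of the path at ωB97M-V/def2-TZVP//B3LYP-D3(BJ)/def2-SVP in the gas phase.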